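Start with the reactant, `CS[C:7](=[S:9])[O:5][C:4](C)(C)[CH2:1]C#N`, and look at what sits around the reacting atoms. C4 carries two methyl groups, and it is bonded to the oxygen O5. Next to it stands C1, which bears the cyano group and the hydrogen H1. O5 leads on to C7, and C7 holds the doubly bonded sulfur S9 and a methylthio group.

Now take the whole step as drawn: `CS[C:7](=[S:9])[O:5][C:4](C)(C)[CH2:1]C#N>>CS[C:7]([SH:9])=[O:5].C[C:4](C)=[CH:1]C#N`. As drawn, from left to right, this step is a Chugaev elimination. What must change? Read the two sides bond by bond. H1-S9 forms. H1-C1 breaks, and C4-O5 breaks as well. C1-C4 rises to a double bond, O5-C7 rises to a double bond, and C7-S9 drops to a single bond. The alkene keeps the cyano group on C1 and both methyl groups on C4.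

Where do the structures come from? The saddle point and the minima on both sides were optimised at B3LYP-D3(BJ)/def2-SVP in the gas phase. At that saddle point the reacting atoms form a ring of six atoms: H1, S9, C7, O5, C4 and C1. Every other level here is a single point on those structures. So you have three questions. How high is the barrier at each level? What reaction energy does each level give? How far does each barrier lie from the value at the geometry's own level?

You need the ground rules before any number. What follows is electronic energy at B3LYP-D3(BJ)/def2-SVP in the gas phase, with each barrier counted from the reactant at its lowest located minimum, wherever nothing else is named.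

On the optimised structures, the geometry's own level gives a barrier of 29.3 kcal/mol at B3LYP-D3(BJ)/def2-SVP in the gas phase, in electronic energy, above the reactant at its lowest located minimum. The first single point brings a barrier of 30.4 kcal/mol at B3LYP/6-31G(d)//B3LYP-D3(BJ)/def2-SVP in the gas phase, in electronic energy, above the reactant at its lowest located minimum. Keep that basis set and change the functional, and you have a barrier of 39.9 kcal/mol at M06-2X/6-31G(d)//B3LYP-D3(BJ)/def2-SVP in the gas phase, in electronic energy, above the reactant at its lowest located minimum. The last single point, with another functional and another basis set, delivers a barrier of 32.8 kcal/mol at ωB97X-D/6-311+G(d,p)//B3LYP-D3(BJ)/def2-SVP in the gas phase, in electronic energy, above the reactant at its lowest located minimum.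

And the two sides of the step? The geometry's own level assigns it a reaction energy of 8.8 kcal/mol at B3LYP-D3(BJ)/def2-SVP in the gas phase, in electronic energy, between the separate, relaxed molecules of the two sides. The first single point brings a reaction energy of 3.1 kcal/mol at B3LYP/6-31G(d)//B3LYP-D3(BJ)/def2-SVP in the gas phase, in electronic energy, between the separate, relaxed molecules of the two sides. Next comes a reaction energy of 15.5 kcal/mol at M06-2X/6-31G(d)//B3LYP-D3(BJ)/def2-SVP in the gas phase, in electronic energy, between the separate, relaxed molecules of the two sides. The last single point delivers a reaction energy of 6.7 kcal/mol at ωB97X-D/6-311+G(d,p)//B3LYP-D3(BJ)/def2-SVP in the gas phase, in electronic energy, between the separate, relaxed molecules of the two sides.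

Now for your third question, with the levels in the same sequence. From B3LYP-D3(BJ)/def2-SVP to B3LYP/6-31G(d)//B3LYP-D3(BJ)/def2-SVP the barrier, counted from the reactant at its lowest located minimum, rises by 1.1 kcal/mol; both barriers are in electronic energy in the gas phase. Next, from B3LYP-D3(BJ)/def2-SVP to M06-2X/6-31G(d)//B3LYP-D3(BJ)/def2-SVP the barrier, counted from the reactant at its lowest located minimum, rises by 10.6 kcal/mol; both barriers are in electronic energy in the gas phase. Finally, from B3LYP-D3(BJ)/def2-SVP to ωB97X-D/6-311+G(d,p)//B3LYP-D3(BJ)/def2-SVP the barrier, counted from the reactant at its lowest located minimum, rises by 3.5 kcal/mol; both barriers are in electronic energy in the gas phase.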